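What are the two ways in which `C[S:3][OH:8]` can add across the triple bond of `N#Cc1cccc([C:5]#[CH:4])c1`, how do their transition states look, and how high is each barrier?

The bonds to be made and broken are these. O8-H8 breaks in either addition, while H8 and S3 each go to one end of the triple bond between C4 and C5. Each addition therefore makes two new bonds, one from carbon to hydrogen and one from carbon to sulfur, and breaks one. In the alkyne, C4 carries one hydrogen and C5 carries the benzene ring, which has the cyano group meta to the alkyne. In the other molecule, S3 carries the methyl group and O8, and O8 carries H8.

One addition is drawn as `N#Cc1cccc([C:5]#[CH:4])c1.C[S:3][OH:8]>>C[S@:3](/[CH:4]=[CH:5]/c1cccc(C#N)c1)=[O:8]`. Here C5-H8 forms, C4-S3 forms and O8-H8 breaks. This addition goes by the name sulfur at less substituted carbon path. Its product is `C[S@@:3](=[O:8])/[CH:4]=[CH:5]/c1cccc(C#N)c1`, with sulfur on C4 and with H8 and the ring on C5.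

The other addition is drawn as `N#Cc1cccc([C:5]#[CH:4])c1.C[S:3][OH:8]>>C[S@:3]([C:5](c1cccc(C#N)c1)=[CH2:4])=[O:8]`. Here C4-H8 forms, C5-S3 forms and O8-H8 breaks. This addition goes by the name sulfur at more substituted carbon path. Its product is `[CH2:4]=[C:5](c1cccc(C#N)c1)[S@@:3](C)=[O:8]`, with sulfur and the ring on C5 and with the former H8 on C4.

In both products, the link between C4 and C5 is drawn as a double bond, S3-O8 has gone from a single to a double bond, and O8 no longer carries a hydrogen. The ring, the cyano group and the methyl group are drawn alike on both sides of either arrow. The fork therefore lies entirely in the orientation of the addition. Several questions are open. How long are the changing bonds at each transition state? How high is each barrier, and what is the gap between them? What sets the two transition states apart?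

Take the addition that joins S3 to C4. The optimised structure has 1.51 Å for C5-H8 and 2.33 Å for C4-S3 and 1.13 Å for O8-H8 at the transition state of the sulfur at less substituted carbon path. Now take the addition that joins S3 to C5. Here the optimised structure has 1.46 Å for C4-H8 and 2.39 Å for C5-S3 and 1.15 Å for O8-H8 at the transition state of the sulfur at more substituted carbon path.

Both paths start from the same two molecules. For the energies, unless something else is named, an energy here is an electronic energy at ωB97M-V/def2-TZVP on geometries from B3LYP-D3(BJ)/def2-SVP in the gas phase and a barrier is counted from the separated molecules. In the calculation, going from the sulfur at less substituted carbon path to the sulfur at more substituted carbon path lowers the barrier in electronic energy above the separated molecules at ωB97M-V/def2-TZVP//B3LYP-D3(BJ)/def2-SVP in the gas phase by 1.8 kcal/mol, from 14.1 kcal/mol to 12.3 kcal/mol. On these barriers, the sulfur at more substituted carbon path is favoured over the sulfur at less substituted carbon path, of the paths computed.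

What sets the two transition states apart? For the answer, the charges are IAO charges and the bond orders are of Wiberg's kind, in the IAO basis, at B3LYP-D3(BJ)/def2-SVP. Where do the transition states lie along their paths? The transition state is early in both paths. Does the hydrogen leave oxygen in pace with its arrival at carbon? At the transition state of the sulfur at less substituted carbon path, O8-H8 and C5-H8 are about equally far along, and at the transition state of the sulfur at more substituted carbon path, O8-H8 and C4-H8 are about equally far along. The oxygen end of the transfer comes next. The two paths are about the same in the O8-H8 distance, the charge on O8 and the charge on H8, all at the transition state.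

What of the atoms that receive the new bonds? Sulfur comes next. The charge on S3 at the transition state of the sulfur at more substituted carbon path, 0.62 e, is more negative than that at the transition state of the sulfur at less substituted carbon path, 0.65 e. And the two alkyne carbons, taking the one that receives sulfur and then the one that receives hydrogen? The calculation has a charge of -0.21 e on C4 at the transition state of the sulfur at less substituted carbon path and a charge of -0.19 e on C5. The other addition has a charge of -0.04 e on C5 at the transition state of the sulfur at more substituted carbon path and a charge of -0.34 e on C4.

How do the two products compare? The reaction energy in electronic energy between the separate, relaxed molecules of the two sides at ωB97M-V/def2-TZVP//B3LYP-D3(BJ)/def2-SVP in the gas phase on the sulfur at less substituted carbon path, -31.5 kcal/mol, and that on the sulfur at more substituted carbon path, -31.3 kcal/mol, are about the same. One further pair of barriers remains. The barrier in electronic energy above the separated molecules at B3LYP-D3(BJ)/def2-SVP in the gas phase on the sulfur at less substituted carbon path, 8.7 kcal/mol, is higher than that on the sulfur at more substituted carbon path, 6.2 kcal/mol.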